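The forecaster could see the structures, the level, the medium and which bonds were to change, and it could see no number of the calculation. The reaction before it was drawn like this: `C[n:4]1[n:6][n:5][c:3](-c2ccc(-c3ccoc3)o2)[n:2]1>>C[N-:4][N+:2]#[C:3]c1ccc(-c2ccoc2)o1.[N:6]#[N:5]`.

The step drawn here, read from left to right, is a loss of dinitrogen from a 2,5-disubstituted tetrazole to a nitrile imine.

What does the drawing itself settle? The tetrazole is a five-membered ring of four nitrogens and one carbon. N4 bears the methyl group. C3 bears a furan ring, and that furan carries a second furan ring. C3-N5 and N4-N6 break, so N5 and N6 leave as dinitrogen. The remaining chain has a formal negative charge on N4 and a formal positive charge on N2.

How high should the climb be? The forecaster reasoned that the cost would come from giving up the stabilization of the tetrazole ring and from making a poorly stabilized dipole. It reasoned that the strong nitrogen-nitrogen triple bond would be the only drive. The forecaster expected the furyl substituent on C3 to help a little by donating into the developing cationic character. It judged that the methyl group on N4 would do little. The forecaster guessed a figure for the barrier from that balance of cost and drive.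

Which breaking bond should be the more stretched? The forecaster expected both C3-N5 and N4-N6 to be stretched at the transition state. It reasoned that C3-N5 should be the longer of the two, since its cleavage would build up positive charge that the aryl group could stabilize. N4-N6 was thought to be intrinsically stiffer, though the lone pair of the methylated nitrogen should aid its cleavage.

Where on the path should the transition state stand? The forecaster reasoned that the step would be endothermic. It thought that the ring would have lost much of its bonding by that point, while the nitrogen-nitrogen triple bond would still be incomplete. The forecaster concluded that the transition state should be central.

What does the calculation give for the height? Unless something else is named, an energy here is an electronic energy at ωB97M-V/def2-TZVP on geometries from B3LYP-D3(BJ)/def2-SVP in the gas phase, and a barrier is counted from the minimum at the reactant end of the path. For this step it comes to a barrier of 51.1 kcal/mol in electronic energy above the minimum at the reactant end of the path at ωB97M-V/def2-TZVP//B3LYP-D3(BJ)/def2-SVP in the gas phase. The blind forecast of 42.0 kcal/mol for the barrier in electronic energy above the minimum at the reactant end of the path at ωB97M-V/def2-TZVP//B3LYP-D3(BJ)/def2-SVP in the gas phase lies 9.1 kcal/mol under the calculated value. Next comes a 23.5 kcal/mol reaction energy in electronic energy between the minima at the two ends of the path at ωB97M-V/def2-TZVP//B3LYP-D3(BJ)/def2-SVP in the gas phase. The path has a single stage.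

Which lengths belong to the two breaking bonds? The optimised structures have a C3-N5 distance of 1.36 Å at the reactant end of the path and a C3-N5 distance of 1.81 Å at the transition state. The forecast of 2.08 Å for C3-N5 is 0.27 Å longer than the calculated value. The other breaking bond shows an N4-N6 distance of 1.33 Å at the reactant end of the path and an N4-N6 distance of 2.09 Å at the transition state. The forecast of 1.95 Å for N4-N6 is 0.14 Å shorter than the calculated value and counts as a hit. The guess that C3-N5 would be the longer breaking bond does not hold: N4-N6 is the longer at the transition state.

What do the ring bonds look like at the saddle point? The bond orders are of Wiberg's kind, in the IAO basis and the charges are IAO charges, at B3LYP-D3(BJ)/def2-SVP. The bond order of N4-N6 at the transition state, 0.37, is smaller than that of C3-N5, 0.53. The other ring bonds stand at a bond order of 1.81 for C3-N2 at the transition state, a bond order of 2.48 for N6-N5 and a bond order of 1.42 for N2-N4.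

Which atoms show a shift in charge? The calculation has N4 with a charge of 0.15 e at the reactant end of the path and N4 with a charge of -0.15 e at the transition state. In the departing pair there is N5 with a charge of -0.22 e at the reactant end of the path and N5 with a charge of -0.07 e at the transition state.

Where, then, does the saddle point stand on the path? C3-N5 has covered 60% of the way to its product bond order, and N4-N6 has covered 72% of the way to its product bond order. On average the two breaking bonds stand at 66% of their change in bond order. The blind forecast that the transition state would be central does not hold: the transition state is late.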